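Which bonds change when this diazo compound and this alkyne react, and what sits at the atoms involved?

Start with the drawing. On the left stand `CC(=O)[CH:9]=[N+:1]=[N-:7]`, with an acetyl group and one hydrogen on C9, and `CC(C)[C:6]#[C:2]C`, with an isopropyl group on C6 and a methyl group on C2; on the right stands `CC(=O)[C@@H:9]1[N:1]=[N:7][C:6](C(C)C)=[C:2]1C`. As drawn, from left to right, this step is a 1,3-dipolar cycloaddition of a diazo compound to an alkyne.

Now take the atoms one by one. In the diazo compound, C9, N1 and N7 make a chain, with the formal positive charge on N1 and the formal negative charge on N7. The alkyne offers C2 and C6, joined by a triple bond. Two bonds form: C9-C2 joins the carbon end of the chain to one alkyne carbon, and N7-C6 joins the nitrogen end to the other. C9-N1 drops to a single bond, and C2-C6 drops to a double bond. The product is a five-membered ring of C9, N1, N7, C6 and C2, drawn with formal charges on none of its atoms. C9 ends with four different neighbours, N1, C2, the acetyl group and its hydrogen, and the drawing gives it one defined configuration.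

Barriers are told in electronic energy, at B3LYP-D3(BJ)/def2-SVP; the geometries are those optimised in the gas phase, and a solvent model enters by single-point energies on them; every barrier is taken from the separated molecules. This step's barrier is 15.5 kcal/mol in the gas phase and 17.3 kcal/mol in a conductor-like polarizable continuum model of toluene; that makes a shift of +1.8 kcal/mol. Taking the 739 counted steps of the class together, the barrier shifts by a median of +1.0 kcal/mol, in eight of ten steps by +0.1 kcal/mol to +1.7 kcal/mol; this step is not one of the counted; it lies above that span. For a further step that belongs to this class, to get the barrier in the conductor-like model of toluene, add 1.0 kcal/mol to the one in the gas phase, plus or minus 0.9 kcal/mol, the farthest that the span runs from its median; what the margin covers is the shift's spread among the counted steps, not a model's error; with 0.9 kcal/mol of margin on 1.0 kcal/mol, eight cases of ten share the sign of the shift, while its size runs from +0.1 kcal/mol to +1.7 kcal/mol: which way is settled, how far is not. On the present step 15.5 kcal/mol plus 1.0 kcal/mol comes out at 16.5 kcal/mol, and the calculation in the conductor-like model of toluene has 17.3 kcal/mol; the gap, 0.8 kcal/mol, lies inside the margin; without the 1.0 kcal/mol of the rule the gap is 1.8 kcal/mol; the margin goes by the span's longer side, so a step past the end that lies nearer the median may still be inside it.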